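`Fc1ccccc1[C:8]#[N+:9][S-:3].c1coc([C:1]#[CH:6])n1`

Bonds to make: C8-C6 forms and S3-C1 forms, both in the same step as drawn. Bonds that lose order: C8-N9 goes from the triple bond of the starting molecule to a ring bond of the product, and C6-C1 goes from the alkyne triple bond to a ring bond as well. Nothing is drawn as breaking outright, and every atom of both molecules stays in the product.

One molecule is a nitrile sulfide, `Fc1ccccc1[C:8]#[N+:9][S-:3]`: a chain of three atoms, C8, N9 and S3. C8 carries an aryl group, a benzene ring with a fluorine on the ring carbon next to the one bonded to C8. N9 has the formal positive charge and S3 the formal negative charge.

The other molecule is a terminal alkyne, `c1coc([C:1]#[CH:6])n1`. C6 is the end carbon and carries the hydrogen. C1 is the substituted carbon and carries an oxazole ring, attached through the ring carbon that sits between the ring oxygen and the ring nitrogen.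

The product is an isothiazole, `Fc1ccccc1-[c:8]1[n:9][s:3][c:1](-c2ncco2)[cH:6]1`. Its new ring has five members. Going round that ring: C8, N9, S3, C1, C6, and back to C8. N9 stays bonded to S3, and the formal charges on N9 and S3 are gone as drawn. The fluorophenyl group stays on C8, which now has N9 and C6 as ring neighbours. The oxazole stays on C1, with S3 and C6 as ring neighbours. The hydrogen stays on C6, the one ring carbon with no substituent, so the two groups end up on the ring with C6 between them. The fluorine and the oxazole ring atoms are untouched as drawn.

A card of this reaction's class is counted over 41 reactions that we have computed ourselves, each with a path that joins its two ends; each is, as drawn, a 1,3-dipolar cycloaddition of a nitrile sulfide to an alkyne; all of them are computed here along the path that bonds the substituted carbon of the alkyne to the sulfur end of the dipole, and pair a nitrile sulfide with a terminal alkyne. The level is ωB97M-V/def2-TZVP//B3LYP-D3(BJ)/def2-SVP in the gas phase, the energies are electronic, and a barrier counts from the separated molecules. The card's barriers have a median of 8.4 kcal/mol; eight of ten lie between 5.6 kcal/mol and 11.5 kcal/mol. How far such an estimate carries, the members show: left out in turn and given the median of the others, they are missed by 1.9 kcal/mol on the mean; for 44% of them the estimate lies within two kcal/mol. The card's estimate for this reaction, made without it, comes to 8.4 kcal/mol. The barrier from the calculation itself is 9.3 kcal/mol. This barrier lies inside the span in which eight of ten of the card's barriers lie. The estimate is 0.9 kcal/mol too low; this miss is smaller than the card's mean error, 1.9 kcal/mol. At the saddle point, C8-C6: between 2.16 Å and 2.36 Å in eight of ten of the card's reactions, 2.24 Å by the card's estimate, 2.42 Å in the calculation; S3-C1: between 2.71 Å and 3.32 Å in eight of ten of the card's reactions, 2.85 Å by the card's estimate, 2.65 Å in the calculation. Judged by how far the bond changes have come, the transition state is early.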